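`C1CC[CH:7]=[N+:8]([O-:3])C1.c1coc(C[C:5]#[CH:9])n1`

The ring of five atoms in which the bonds change runs through O3, N8, C7, C5 and C9, and the reaction as drawn sets them out: `C1CC[CH:7]=[N+:8]([O-:3])C1.c1coc(C[C:5]#[CH:9])n1>>c1coc(C[C:5]2=[CH:9][O:3][N:8]3CCCC[C@@H:7]32)n1`. The step drawn here, read from left to right, is a 1,3-dipolar cycloaddition of a nitrone to an alkyne.

One partner, `[O-:3][N+:8]1=[CH:7]CCCC1`, is a six-membered ring. N8 stands in that ring, carries the formal plus charge and holds O3, which carries the formal minus charge. C7, a neighbour of N8 in the ring, is joined to it by a double bond. The other partner, `[CH:9]#[C:5]Cc1ncco1`, ends in a triple bond between C5 and C9. C9 bears a hydrogen, and C5 bears a methylene group joined to a five-membered ring with one nitrogen and one oxygen in it. Two bonds form: C7-C5 and O3-C9. C7-N8 drops to a single bond. C5-C9 is triple on one side of the arrow and double on the other, and O3-N8 is drawn single on both.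

A sceptic fixes the terms: unless something else is named, barriers are counted from the complex of the two partners and given in electronic energy, in the gas phase, at B3LYP-D3(BJ)/def2-SVP. Likewise, the bond orders are of Wiberg's kind, in the IAO basis and the charges are IAO charges.

Now look at the two pairs of atoms that have to meet, C7 with C5 and O3 with C9. How far apart do they stand on the climb? 24% of the way along the stretch of the path in which the bonds change, the electronic energy at B3LYP-D3(BJ)/def2-SVP in the gas phase lies 12.7 kcal/mol above the complex of the two partners; C7-C5 measures 2.49 Å (bond order 0.14), O3-C9 measures 2.23 Å (0.17).

Where, then, does the transition state lie? The transition state is reached at 42% of the stretch of the path in which the bonds change. And how high is it? In the calculation, the climb comes out as a barrier of 15.5 kcal/mol above the complex of the two partners, in electronic energy at B3LYP-D3(BJ)/def2-SVP in the gas phase. Beside it stands a barrier of 18.8 kcal/mol above the complex of the two partners, in electronic energy at ωB97M-V/def2-TZVP//B3LYP-D3(BJ)/def2-SVP in the gas phase.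

How much of the bond making has happened at that saddle point? The two forming bonds have made 31% of their change in bond order at the transition state, on average: by that measure (under 40% early, over 60% late) it is early; where it lies on the way, in per cent of the stretch, is another measure. Which of the two new bonds has come further there? O3-C9 and C7-C5 are about equally far along at the transition state. One point proves little, so what of the whole path: does either bond run ahead of the other? Along the path C7-C5 and O3-C9 change together. Can that claim be tested bond by bond, at the midway mark of each change? C7-C5 reaches half of its change at 56% of the stretch of the path in which the bonds change, and O3-C9 reaches half of its change at 57% of that stretch. The path has a single stage.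

Take C7-C5 and O3-C9 once more. What lengths and orders do they show at the last point of the stretch? 100% of the way along the stretch of the path in which the bonds change, the electronic energy at B3LYP-D3(BJ)/def2-SVP in the gas phase lies 30.7 kcal/mol below the complex of the two partners; C7-C5 measures 1.63 Å (bond order 0.93), O3-C9 measures 1.43 Å (1.01).

From the point at 100% of that stretch the energy has 9.7 kcal/mol yet to fall to the minimum at the product end of the path. The calculation gives a reaction energy of -40.4 kcal/mol between the minima at the two ends of the path, in electronic energy at B3LYP-D3(BJ)/def2-SVP in the gas phase.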